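Let us begin at the reactant end of the path, where every bond of the drawing is still in place, and write the step on the board: `[BH3-:7][NH3+:9].C[C:6](CC1OCCO1)=[O:4]>>[BH2:7][NH2:9].C[C@@H:6](CC1OCCO1)[OH:4]`. The step drawn here, read from left to right, is a transfer of two hydrogens from an amine borane to a carbonyl group.

We start with the left-hand partner, `[BH3-:7][NH3+:9]`. Boron B7 and nitrogen N9 are joined; the boron carries a formal negative charge and the nitrogen a formal positive one. H7 is bonded to B7 and H9 is bonded to N9, and each of these two heavy atoms carries two further hydrogens.

The second partner is `C[C:6](CC1OCCO1)=[O:4]`. Its carbonyl carbon C6 is doubly bonded to O4 and bears a methyl group on one side and a methylene group on the other. That methylene group leads on to a five-membered ring that holds two oxygen atoms. The ring is drawn unchanged on both sides of the arrow, and so is the methyl group.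

Now we read the arrow. On the right we find `C[C@@H:6](CC1OCCO1)[OH:4]`, where C6 carries the former H7 and O4 carries the former H9, next to `[BH2:7][NH2:9]`, which has kept B7 and N9 joined and has given up both hydrogens. Two bonds form, H9-O4 and H7-C6. Two bonds break, H9-N9 and B7-H7. C6-O4 drops to a single bond. H9 therefore goes from N9 to O4, and H7 goes from B7 to C6.

Three questions stand on the board. Where along the path does the transition state lie? How high is it? And do these four bonds change together or one after the other?

Before we walk the path, we fix our terms. What follows is electronic energy at B3LYP-D3(BJ)/def2-SVP in the gas phase wherever nothing else is named, with each barrier counted from the complex of the two partners. By bond order is meant the Wiberg bond order in the IAO basis, by charge the IAO charge.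

On the path we keep our eyes on four distances: those that tie H9 to O4 and N9, and those that tie H7 to C6 and B7. Our opening stop is close to the reactant side. 3% into the stretch of the path in which the bonds change, the electronic energy at B3LYP-D3(BJ)/def2-SVP in the gas phase stands at 8.9 kcal/mol above the complex of the two partners; H9-O4 is 1.63 Å long (bond order 0.12), H7-C6 is 1.96 Å long (0.07), H9-N9 is 1.04 Å long (0.78), B7-H7 is 1.22 Å long (0.89).

Next we ask after the same four distances at the saddle point of the path. 29% into that stretch the energy stands at 15.0 kcal/mol; H9-O4 is 1.32 Å long (bond order 0.33), H7-C6 is 1.41 Å long (0.40), H9-N9 is 1.18 Å long (0.56), B7-H7 is 1.35 Å long (0.54). At 29% of that stretch the path is not yet at its end: the energy there lies 27.2 kcal/mol above the minimum at the product end of the path. Next comes a reaction energy of -12.2 kcal/mol in electronic energy between the minima at the two ends of the path at B3LYP-D3(BJ)/def2-SVP in the gas phase.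

How high is the saddle point? The climb comes out as a barrier of 15.0 kcal/mol in electronic energy above the complex of the two partners at B3LYP-D3(BJ)/def2-SVP in the gas phase. Beside it stands a barrier of 17.8 kcal/mol in electronic energy above the complex of the two partners at ωB97M-V/def2-TZVP//B3LYP-D3(BJ)/def2-SVP in the gas phase.

Where on the path does this put the saddle point? The transition state lies at 29% of the stretch of the path in which the bonds change, and judged by how far the bond changes have come, the transition state is early. And the shape of the path as a whole? The path runs in one stage.

Now for the bonds, one hydrogen at a time. We take H9 with its two bonds. At the transition state, H9-O4 and H9-N9 are about equally far along. Then we take H7 with its two bonds. At the transition state, B7-H7 and H7-C6 are about equally far along.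

The same two pairs can be followed across the stretch. For the pair on H9, H9-O4 reaches half of its change at 33% of the stretch of the path in which the bonds change, and H9-N9 reaches half of its change at 34% of that stretch. For the pair on H7, B7-H7 reaches half of its change at 31% of that stretch, and H7-C6 reaches half of its change at 31% of that stretch.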